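Question: for the step `c12c(OC)c(C/C=C(/[C@H]([CH2:4])O)C)c(c(C)c1COC2=O)OC.[CH2:1]=[CH:2]C#N>>C(#N)[CH:2][CH2:1][CH2:4][C@@H](/C(=C/Cc1c(c(C)c2COC(c2c1OC)=O)OC)C)O`, which bonds change, what does the transition state look like, and how large is the barrier?

C4 is a methylene group with an unpaired electron, and the carbon next to it carries a hydroxyl group. From that carbon the chain runs to a methyl-bearing alkene carbon, across a carbon-carbon double bond and through a methylene group, to a benzene ring with two methoxy groups, a methyl group and a fused lactone ring. In the acrylonitrile, C1 is the methylene carbon of the alkene and bears only hydrogens, while C2 carries the cyano group. The step is an addition of a carbon radical to an alkene with an acceptor group. C4-C1 forms, and C1-C2 becomes a single bond. In the product, C2 bears the unpaired electron beside the cyano group.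

Two questions concern the geometry of the transition state. How long is the forming bond, and how far has the alkene bond stretched? The optimised structure has C4-C1 of length 2.33 Å at the transition state and C1-C2 at 1.35 Å at the transition state. For comparison, the alkene of the acrylonitrile has C1-C2 of length 1.33 Å at the reactant end of the path. The other side of the step shows C4-C1 at 1.53 Å at the path's product end and C1-C2 at 1.49 Å at the product end of the path.

What remains is the energy: how high is the barrier, and where does the step finish? Values are gas-phase electronic energy, counted from the complex of both partners. The source of energies and geometries is a neural network potential, OrbMol v2. This addition has a barrier of 5.2 kcal/mol. Next comes a reaction energy of -32.7 kcal/mol, between the two end minima. The barrier counts from a single conformer and arrangement of the partners, and a lower one may exist. The potential stands in for ωB97M-V/def2-TZVPD.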